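`C1CC1[N+:2](=[CH2:6])[O-:8].CCN(C)[C:4]#[N:9]`

Note to self on this one. The ring to hold on to is the one the reacting atoms form at the saddle point, five atoms in the order C6, N2, O8, C4, N9, in the step `C1CC1[N+:2](=[CH2:6])[O-:8].CCN(C)[C:4]#[N:9]>>CCN(C)[C:4]1=[N:9][CH2:6][N:2](C2CC2)[O:8]1`. The step drawn here, read from left to right, is a 1,3-dipolar cycloaddition of a nitrone to a cyano group.

Reading the left side: in `[CH2:6]=[N+:2]([O-:8])C1CC1`, C6 is a methylene end double-bonded to N2, N2 carries the positive formal charge and the cyclopropyl ring, and O8 carries the negative charge. In `CCN(C)[C:4]#[N:9]`, C4 is triple-bonded to N9 and also holds an amine nitrogen with its ethyl and methyl groups. Two bonds form, C6-N9 and O8-C4. C6-N2 drops to a single bond. N9-C4 is drawn triple on the left and double on the right. The product `CCN(C)[C:4]1=[N:9][CH2:6][N:2](C2CC2)[O:8]1` is neutral and has a five-membered ring of C4, N9, C6, N2 and O8, with the cyclopropyl ring still on N2.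

The saddle point and the minima on both sides were optimised at B3LYP-D3(BJ)/def2-SVP, and every other level here is a single point on those structures. Open questions for later me: how high is the barrier at each level, what does each give for the reaction energy, and how far does each barrier stand from the one at the optimisation level? Energies are given in electronic energy at B3LYP-D3(BJ)/def2-SVP in the gas phase and a barrier is counted from the separated molecules, unless something else is named.

Barriers first. The saddle point of this step carries a barrier of 9.2 kcal/mol above the separated molecules, in electronic energy at B3LYP-D3(BJ)/def2-SVP in the gas phase. The first single point returns a barrier of 15.7 kcal/mol above the separated molecules, in electronic energy at B3LYP/6-31G(d)//B3LYP-D3(BJ)/def2-SVP in the gas phase. The second brings a barrier of 13.5 kcal/mol above the separated molecules, in electronic energy at B3LYP-D3(BJ)/def2-TZVP//B3LYP-D3(BJ)/def2-SVP in the gas phase. Moving to the next name on my list, the calculation has a barrier of 11.0 kcal/mol above the separated molecules, in electronic energy at M06-2X/6-31G(d)//B3LYP-D3(BJ)/def2-SVP in the gas phase. Its partner entry carries a barrier of 14.4 kcal/mol above the separated molecules, in electronic energy at M06-2X/def2-TZVP//B3LYP-D3(BJ)/def2-SVP in the gas phase. Closing the row stands a barrier of 7.9 kcal/mol above the separated molecules, in electronic energy at PBE0-D3(BJ)/def2-SVP//B3LYP-D3(BJ)/def2-SVP in the gas phase.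

Now the reaction energies, in the same order. The starting entry is a reaction energy that comes to -36.1 kcal/mol between the separate, relaxed molecules of the two sides, in electronic energy at B3LYP-D3(BJ)/def2-SVP in the gas phase. Then comes a reaction energy that comes to -31.1 kcal/mol between the separate, relaxed molecules of the two sides, in electronic energy at B3LYP/6-31G(d)//B3LYP-D3(BJ)/def2-SVP in the gas phase. Third stands a reaction energy that comes to -28.7 kcal/mol between the separate, relaxed molecules of the two sides, in electronic energy at B3LYP-D3(BJ)/def2-TZVP//B3LYP-D3(BJ)/def2-SVP in the gas phase. Fourth stands a reaction energy that comes to -42.5 kcal/mol between the separate, relaxed molecules of the two sides, in electronic energy at M06-2X/6-31G(d)//B3LYP-D3(BJ)/def2-SVP in the gas phase. Fifth is a reaction energy that comes to -35.8 kcal/mol between the separate, relaxed molecules of the two sides, in electronic energy at M06-2X/def2-TZVP//B3LYP-D3(BJ)/def2-SVP in the gas phase. The row closes with a reaction energy that comes to -44.1 kcal/mol between the separate, relaxed molecules of the two sides, in electronic energy at PBE0-D3(BJ)/def2-SVP//B3LYP-D3(BJ)/def2-SVP in the gas phase.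

Back to the barrier, for the distance of each single point from where the optimisation started. To begin, in electronic energy in the gas phase, the change from B3LYP-D3(BJ)/def2-SVP to B3LYP/6-31G(d)//B3LYP-D3(BJ)/def2-SVP raises the barrier, counted from the separated molecules, by 6.5 kcal/mol. Next, in electronic energy in the gas phase, the change from B3LYP-D3(BJ)/def2-SVP to B3LYP-D3(BJ)/def2-TZVP//B3LYP-D3(BJ)/def2-SVP raises the barrier, counted from the separated molecules, by 4.3 kcal/mol. Third on the list, in electronic energy in the gas phase, the change from B3LYP-D3(BJ)/def2-SVP to M06-2X/6-31G(d)//B3LYP-D3(BJ)/def2-SVP raises the barrier, counted from the separated molecules, by 1.8 kcal/mol. Fourth, in electronic energy in the gas phase, the change from B3LYP-D3(BJ)/def2-SVP to M06-2X/def2-TZVP//B3LYP-D3(BJ)/def2-SVP raises the barrier, counted from the separated molecules, by 5.2 kcal/mol. And for the final entry, in electronic energy in the gas phase, the change from B3LYP-D3(BJ)/def2-SVP to PBE0-D3(BJ)/def2-SVP//B3LYP-D3(BJ)/def2-SVP lowers the barrier, counted from the separated molecules, by 1.3 kcal/mol.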